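I start with `CCc1c2[c:6]([n:2](-[c:1]3[cH:4]ccc[c:5]3C)[n:7]1)[NH:8]C(=O)[C@H](C)S[C@@H]2c1ccc(Oc2ccccc2)cc1`, molecule A. I begin at the far end, at the phenoxy group on a benzene ring. That ring hangs on a carbon beside sulfur in a seven-membered ring. I walk on around that ring and pass an amide. The seven-membered ring shares an edge with a five-membered ring that carries an ethyl group. The ring nitrogens N2 and N7 are bonded to each other. N2 carries a benzene ring through C1. I stop here, at N2-C1, the moving bond.

The neural network potential OrbMol v2 gave energies and geometries.

Next I draw `OC[C@H]1O[C@H](n2c[n:17][c:10]3c2nc[n:14][c:15]3-[c:13]2[cH:11]ccc[c:12]2[CH3:16])[C@H](O)[C@@H]1O`, molecule B. I begin at the hydroxymethyl group of a five-membered sugar ring. I follow that ring, with its hydroxyl groups, to the carbon beside the ring oxygen. That carbon holds a nitrogen of a five-membered ring. A six-membered ring is fused to it, and both rings contain nitrogens. C15 of the six-membered ring carries C13 of a benzene ring. I stop at C13-C15, the moving bond.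

The step, each time, is a rotation about the bond that joins two aromatic rings, by way of the flat form.

I set the moving bonds side by side. Each joins a benzene ring to a ring containing nitrogen. In molecule A the bond leaves the ring nitrogen N2, in a five-membered ring. In molecule B it leaves the ring carbon C15, in a six-membered ring.

The molecules differ in more than the groups next to the axis.

I take molecule A first. Next to the axis of molecule A, N7 is bare, C6 belongs to a fused ring, C4 bears a hydrogen and C5 bears a methyl group. At the top of the barrier C6 of molecule A faces C4 and N7 faces C5. At the top of the barrier the twist about N2-C1 of molecule A comes to 3°; it is about 65° in the starting form and about 60° in the final form. Where C6 of molecule A passes C4, H8···H4 closes to 2.06 Å at the top of the barrier.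

Then I take molecule B. Of the four atoms beside the axis of molecule B, C12 bears a methyl group, C11 bears a hydrogen, C10 belongs to a fused ring and N14 is bare. In the flat form of molecule B C12 lines up with N14, and C11 with C10. At the top of the barrier the twist about C13-C15 of molecule B comes to 0°; it is about 40° in the starting form and about 40° in the final form. The dihedral angle C12-C13-C15-C10 of molecule B is 180° at the top of the barrier. Where C12 of molecule B passes N14, the nearest approach is H16···N14 at 2.53 Å. At the top of the barrier, where C11 of molecule B meets C10, H11···N17 is down to 2.13 Å. C13-C15 of molecule B is 1.48 Å in the starting form, 1.49 Å at the top of the barrier and 1.48 Å in the final form. The angle C12-C13-C15 of molecule B reads 123° at the top of the barrier, against 122° in the starting form and 122° in the final form.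

The potential was fitted to ωB97M-V in def2-TZVPD.

Now I turn to the energies.

Gas-phase electronic energy is meant, counted from the starting minimum.

I find a saddle point 7.7 kcal/mol above the start for molecule A and a 2.1 kcal/mol barrier for molecule B.

One starting conformer of each molecule was followed.

The end of molecule A lies at 0.3 kcal/mol against the start, which counts as level.

One way over the top was located in each molecule, and others may exist.

End minus start of molecule B comes to 0.0 kcal/mol, and the two count as level.

The barrier of molecule A is 5.6 kcal/mol higher than that of molecule B.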